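Question: In `C=[C:6](N)[C:4]([OH:5])=[C:7](C)C>>[H]/[O+:5]=[C-:4]\[C:7](C)(C)[C:6](=C)N`, has the new bond from the amino-bearing vinyl carbon to the dimethyl-substituted carbon, or the old bond from that vinyl carbon to the hydroxyl-bearing carbon, come furthest at the transition state?

Answer: The starting molecule `C=[C:6](N)[C:4]([OH:5])=[C:7](C)C` is a dienol with an amino group on one alkene and two methyl groups on the other. In `[H]/[O+:5]=[C-:4]\[C:7](C)(C)[C:6](=C)N` the aminovinyl group sits on the dimethyl carbon. C6-C7 forms and C4-C6 breaks.

In the order reactant end of the path, transition state, product end, the bonds that change have these Wiberg orders (IAO basis, at B3LYP-D3(BJ)/def2-SVP): C6-C7 0.01, 0.56, 0.95; C4-C6 1.02, 0.59, 0.01; C4-O5 1.03, 1.16, 1.50; C4-C7 1.73, 1.23, 1.01.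

The aminovinyl carbon C6 is the end common to both of these bonds, and at the transition state C6-C7, which forms, has gone through 58% of its change in bond order, the most among the bonds that form or break, and C4-C6, which breaks, through 42%, the least.

Again reactant end, transition state, product end of the path: the labelled atoms' IAO charges, at B3LYP-D3(BJ)/def2-SVP, in e: O5 -0.48, -0.43, -0.32; C4 0.17, -0.03, 0.01; C6 0.12, 0.14, 0.14; C7 -0.05, 0.08, 0.00.

C4 is the carbon that holds the hydroxyl group O5 and is drawn in the product with a formal negative charge beside a positive oxygen; on the way to the transition state C4 has become more negative by 0.20 e: the largest such shift among the labelled atoms. C7 is the neighbouring alkene carbon with the two methyl groups, the one that receives the aminovinyl group, and the largest shift toward positive charge among the labelled atoms on the way to the transition state is C7's: 0.13 e. Of the whole shift in charge on the labelled atoms the larger part lies before the transition state. Added up over the changing bonds that end at one atom, the Wiberg orders at the reactant end of the path, at the transition state and at the product end come to: C4 (C4-C6, C4-O5 and C4-C7): 3.78, 2.98, 2.52, at the transition state neither lowest nor highest by as much as 0.10; C7 (C6-C7 and C4-C7): 1.74, 1.79, 1.96, at the transition state neither lowest nor highest by as much as 0.10.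

For the migration of the aminovinyl group across the enol double bond, through a ring of three atoms C4, C6 and C7, the calculation gives a barrier of 71.5 kcal/mol in electronic energy above the minimum at the reactant end of the path at ωB97M-V/def2-TZVP//B3LYP-D3(BJ)/def2-SVP in the gas phase.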